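`C[C:7](=O)[O:3]/[CH:6]=[N:1]/c1cccc([N+](=O)[O-])c1>>C[C:7](=O)[N:1](c1cccc([N+](=O)[O-])c1)[CH:6]=[O:3]`

`CC(C)/[N:1]=[CH:6]/[O:3][C:7](C)=O>>CC(C)[N:1]([C:7](C)=O)[CH:6]=[O:3]`

The two reactions shown share their class: either one, taken from left to right as drawn, is a Mumm rearrangement.

The single change between the two structures lies on N1: the 3-nitrophenyl member carries a 3-nitrophenyl ring there, the isopropyl member an isopropyl group. On the left-hand side of each reaction stands one molecule in which an acetyl group is bound through its carbonyl carbon C7 to O3, O3 is bound to the carbon C6, which also bears a hydrogen, and C6 is joined to N1 by a double bond. On the right-hand side stands one molecule again, in which N1 bears three groups: the acetyl group through C7, a formyl group through C6, and the varied group. The right-hand side has the new bond N1-C7, and O3-C7 is lost. C6-O3 rises to a double bond, and C6-N1 drops to a single bond. On both sides the varied group stands directly on N1, an atom whose bonds change. In the isopropyl member N1 is bound to the central carbon of the isopropyl group, and the two methyl groups stand on that carbon. In the 3-nitrophenyl member N1 is bound to a ring carbon, and the nitro group stands on the ring at the meta position, two ring bonds away from that carbon.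

The four reaction energies are computed at B3LYP-D3(BJ)/def2-SVP for the gas phase; lower means further towards the negative; at 1.0 kcal/mol or less apart, two reaction energies are too close to call; a reaction energy is, for both members, the difference between the reactant and the product, each at its lowest located minimum, left-hand side subtracted from right-hand side; the same structures, optimised at B3LYP-D3(BJ)/def2-SVP, are used for both kinds of energy, and the harmonic frequencies come from that level; free energy is meant at 298.15 K, with each molecule as an ideal gas at 1 atm. In electronic energy the 3-nitrophenyl member shows a reaction energy of -12.5 kcal/mol, the isopropyl member one of -16.6 kcal/mol: a difference of 4.1 kcal/mol, and the isopropyl member lies lower. Taken in free energy, the reaction energy is -11.6 kcal/mol in the 3-nitrophenyl member's case and -14.5 kcal/mol in the isopropyl member's; the difference comes to 2.9 kcal/mol, and the lower value belongs to the isopropyl member. The isopropyl member's reaction energy less the 3-nitrophenyl member's equals the energy of an exchange on paper, in which the isopropyl member's reaction runs forwards and the 3-nitrophenyl member's backwards. On going from electronic energy to free energy the reaction energy of the 3-nitrophenyl member shifts by +0.9 kcal/mol, the one of the isopropyl member by +2.1 kcal/mol; the difference between the two changes by 1.2 kcal/mol, from -4.1 kcal/mol to -2.9 kcal/mol. Within the class (136 counted pairs from 109 reactions), this change of the kind of energy shifts a reaction energy by 1.6 kcal/mol and the difference within a pair by 0.6 kcal/mol, median sizes; in eight pairs out of ten the difference changes by at most 1.0 kcal/mol; 96 pairs can be ranked in electronic energy, and in free energy the ranking is unchanged in 91, reversed in none and lost, as too close, in 5; this pair was itself counted. For one more pair from the class, the difference in free energy can be put equal to the one in electronic energy, a rule that is off by 1.0 kcal/mol or less eight times out of ten; the lower member stays the lower in 91 of 96 pairs that can be ranked; for a single reaction energy the median shift is 1.6 kcal/mol, two times the difference's 0.6 kcal/mol or more; what is measured is the change of the kind of energy, not the error of the harmonic treatment. The rule, applied to this pair, misses by 1.2 kcal/mol, outside the 1.0 kcal/mol allowed; in electronic energy as in free energy, the lower reaction energy belongs to the isopropyl member.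

How often such an estimate holds was counted on some computed cases of the class; for further cases it may hold less often.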